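Note to self, groups on the reacting atoms first, straight from the drawing: `FC(F)(F)[C:2]([CH:5]=[CH2:4])=[CH2:7].CO/[CH:1]=[CH:3]/C=O>>CO[C@H:1]1[CH2:4][CH:5]=[C:2](C(F)(F)F)[CH2:7][C@@H:3]1C=O`.

On the left, the trifluoromethyl group sits on C2. C2 is double-bonded to the methylene end C7 and single-bonded to C5, and C5 is double-bonded to the other methylene end, C4. In the second molecule a methoxy group sits on C1 and a formyl group on C3, with a double bond between those two carbons. On the right, both groups are still in place on C1 and C3, and the trifluoromethyl group is still on C2, all on a ring of six carbons.

The step drawn here, read from left to right, is a Diels-Alder reaction.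

Reading across the arrow, two bonds form: C4-C1 and C7-C3. C1-C3 drops to a single bond. C4-C5 drops to a single bond, C2-C7 drops to a single bond, and C5-C2 rises to a double bond. The saddle point and the minima on both sides were optimised at B3LYP-D3(BJ)/def2-SVP, and every other level here is a single point on those geometries. At the saddle point the reacting atoms form a ring of six atoms, and the shape is exo, with formyl as the reference group.

What is open: how high is the saddle point above the two separated molecules at the level of the geometry? What does each other level make of these structures? And how far from the first figure does each one land?

One convention for these notes: unless the sentence names something else, read every energy as electronic energy at B3LYP-D3(BJ)/def2-SVP in the gas phase and every barrier as measured from the separated molecules. The saddle point stands at a barrier of 14.8 kcal/mol above the separated molecules, in electronic energy at B3LYP-D3(BJ)/def2-SVP in the gas phase. The next level has another functional on the same basis set, and there the calculation shows a barrier of 12.9 kcal/mol above the separated molecules, in electronic energy at PBE0-D3(BJ)/def2-SVP//B3LYP-D3(BJ)/def2-SVP in the gas phase. Same functional, another basis set: the step then has a barrier of 17.2 kcal/mol above the separated molecules, in electronic energy at PBE0-D3(BJ)/def2-TZVP//B3LYP-D3(BJ)/def2-SVP in the gas phase. The last level has its own functional and its own basis set, and its single point gives a barrier of 21.7 kcal/mol above the separated molecules, in electronic energy at ωB97X-D/6-311+G(d,p)//B3LYP-D3(BJ)/def2-SVP in the gas phase.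

Now the other end of the step, the reaction energies, in the same order of levels. The level of the geometry has a -39.7 kcal/mol reaction energy between the separate, relaxed molecules of the two sides, in electronic energy at B3LYP-D3(BJ)/def2-SVP in the gas phase. The second level comes with a -49.6 kcal/mol reaction energy between the separate, relaxed molecules of the two sides, in electronic energy at PBE0-D3(BJ)/def2-SVP//B3LYP-D3(BJ)/def2-SVP in the gas phase. For the third, the calculation shows a -42.5 kcal/mol reaction energy between the separate, relaxed molecules of the two sides, in electronic energy at PBE0-D3(BJ)/def2-TZVP//B3LYP-D3(BJ)/def2-SVP in the gas phase. The last level closes the series with a -42.3 kcal/mol reaction energy between the separate, relaxed molecules of the two sides, in electronic energy at ωB97X-D/6-311+G(d,p)//B3LYP-D3(BJ)/def2-SVP in the gas phase.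

Now each barrier against the level of the geometry, keeping the same order. Taking the second level, in electronic energy in the gas phase, the change from B3LYP-D3(BJ)/def2-SVP to PBE0-D3(BJ)/def2-SVP//B3LYP-D3(BJ)/def2-SVP lowers the barrier, counted from the separated molecules, by 1.9 kcal/mol. For the third, in electronic energy in the gas phase, the change from B3LYP-D3(BJ)/def2-SVP to PBE0-D3(BJ)/def2-TZVP//B3LYP-D3(BJ)/def2-SVP raises the barrier, counted from the separated molecules, by 2.4 kcal/mol. And for the last one, in electronic energy in the gas phase, the change from B3LYP-D3(BJ)/def2-SVP to ωB97X-D/6-311+G(d,p)//B3LYP-D3(BJ)/def2-SVP raises the barrier, counted from the separated molecules, by 6.9 kcal/mol.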